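`C[CH:2]=[CH2:10].C1CCC([C:7](=[O:6])[O:9][OH:8])C1`

A methyl group and one hydrogen sit on the alkene carbon C2, and its partner C10 is a methylene end: this alkene is propene, `C=CC`. In the second molecule, `[O:6]=[C:7]([O:9][OH:8])C1CCCC1`, a cyclopentane ring is joined to the carbonyl carbon C7. That carbon holds O6 as its carbonyl oxygen and is also bonded to O9, which carries O8, and O8 ends the chain with H8. The step as drawn is `C[CH:2]=[CH2:10].C1CCC([C:7](=[O:6])[O:9][OH:8])C1>>C[C@@H:2]1[CH2:10][O:8]1.C1CCC([C:7]([OH:6])=[O:9])C1`.

As drawn, from left to right, this step is an epoxidation of an alkene by a peracid (the Prilezhaev reaction).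

On the right, `C[C@@H:2]1[CH2:10][O:8]1` is methyloxirane, a three-membered ring of C2, C10 and O8, with the methyl group on C2 and C2 drawn as a stereocentre of one configuration. Beside it stands `[O:9]=[C:7]([OH:6])C1CCCC1`, cyclopentanecarboxylic acid, with the former H8 on O6 and O9 as its carbonyl oxygen. Three bonds are new on the product side: C10-O8, C2-O8 and H8-O6. Two are gone: O8-H8 and O8-O9. O8 passes from O9 to the two alkene carbons, and H8 passes from O8 to O6. C10-C2 drops to a single bond. C7-O6 also drops to a single bond, and O9-C7 rises to a double bond.

The comparison is of electronic energies in the gas phase; each reaction energy is taken between the separate, relaxed molecules of the two sides; one set of geometries, optimised at B3LYP-D3(BJ)/def2-SVP, serves both levels. For this step the calculation gives a reaction energy of -47.6 kcal/mol at B3LYP-D3(BJ)/def2-SVP and of -49.3 kcal/mol at ωB97M-V/def2-TZVP: the reaction energy shifts by -1.7 kcal/mol. In this class, with 503 steps counted, the same change of level shifts the reaction energy by -2.0 kcal/mol in the median, by -2.8 kcal/mol to -1.4 kcal/mol in eight of ten; this step is among those counted and lies inside that span. On a further step of the class, take 2.0 kcal/mol off the value at B3LYP-D3(BJ)/def2-SVP, and the result estimates that step's reaction energy at ωB97M-V/def2-TZVP, allowing 0.8 kcal/mol, that span's farthest reach from its median; that margin is on the change of level alone. On this step: -47.6 kcal/mol less 2.0 kcal/mol gives -49.6 kcal/mol; the calculation at ωB97M-V/def2-TZVP has -49.3 kcal/mol, 0.3 kcal/mol away, inside the margin.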